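`CC(=O)[CH:8]=[N+:1]=[N-:5].FC(F)(F)[C:6]#[CH:3]`

Look at the ring: five atoms, C8, N1, N5, C3 and C6, make up the loop in which every bond of this step changes. Three of them come from `CC(=O)[CH:8]=[N+:1]=[N-:5]`, where C8 carries the acetyl group and a hydrogen, N1 sits in the middle with the formal positive charge, and N5 is the terminal nitrogen with the formal negative charge. The other two come from `FC(F)(F)[C:6]#[CH:3]`, where C6 bears the trifluoromethyl group and C3 bears the hydrogen. The whole step is `CC(=O)[CH:8]=[N+:1]=[N-:5].FC(F)(F)[C:6]#[CH:3]>>CC(=O)[C@@H:8]1[N:1]=[N:5][CH:3]=[C:6]1C(F)(F)F`.

What has to happen? C8-C6 forms and N5-C3 forms, and that closes the loop. Inside the three-atom partner, C8-N1 drops to a single bond. In the alkyne, the triple bond C6-C3 ends as the double bond of the product. You can read all of this off the drawn structures. The product `CC(=O)[C@@H]1N=NC=C1C(F)(F)F` has a five-membered ring with the acetyl group and the trifluoromethyl group on neighbouring carbons.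

That leaves things the drawing does not tell you. How long are the two new bonds at different places on the way? Where on the path does the transition state lie? How high is it?

Two conventions, and then you can walk. One concerns the measure of bonding: by bond order is meant the Wiberg bond order in the IAO basis. The other concerns energies: barriers are counted from the complex of the two partners; unless something else is named they are given in electronic energy, in the gas phase, at B3LYP-D3(BJ)/def2-SVP.

Start near the reactant end and look at the two gaps across which the partners face each other. There, 3% into the stretch of the path in which the bonds change, the electronic energy at B3LYP-D3(BJ)/def2-SVP in the gas phase stands at 9.2 kcal/mol above the complex of the two partners; C8-C6 is 2.62 Å long (bond order 0.06), N5-C3 is 2.56 Å long (0.06).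

Where is the top? In the calculation, the transition state comes at 36% of the stretch of the path in which the bonds change. What do the two gaps look like at that very place? You find that 36% into the stretch of the path in which the bonds change, the electronic energy at B3LYP-D3(BJ)/def2-SVP in the gas phase stands at 17.6 kcal/mol above the complex of the two partners; C8-C6 is 2.23 Å long (bond order 0.31), N5-C3 is 2.22 Å long (0.30). And how does that place rank? Here, judged by how far the bond changes have come, the transition state is early.

So how high is the climb? The path's own level gives a 17.6 kcal/mol barrier in electronic energy above the complex of the two partners at B3LYP-D3(BJ)/def2-SVP in the gas phase. A single-point energy on the same geometry yields a 20.1 kcal/mol barrier in electronic energy above the complex of the two partners at ωB97M-V/def2-TZVP//B3LYP-D3(BJ)/def2-SVP in the gas phase.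

Does the ring close in separate episodes or in a single sweep? The computed path says that along the path the bonds change in one stage.

Now move on to the product side of the top and look again at the same two contacts, this time as ring bonds. At that place, 77% into the stretch of the path in which the bonds change, the electronic energy at B3LYP-D3(BJ)/def2-SVP in the gas phase stands at 11.2 kcal/mol below the complex of the two partners; C8-C6 is 1.72 Å long (bond order 0.86), N5-C3 is 1.81 Å long (0.82).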